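Let us begin with what the forecaster can see, and what it cannot. It has the two structures on the board, the bonds that change, the level, the medium and the question; it has no number of the calculation, no length, no energy, no charge. We draw what it sees: `c1ccc([C:7]#[N+:8][S-:5])cc1.C[C:4](CC#N)=[CH2:1]>>C[C@:4]1(CC#N)[C:7](c2ccccc2)=[N:8][S:5][CH2:1]1`. As drawn, from left to right, this step is a 1,3-dipolar cycloaddition of a nitrile sulfide to an alkene. Partner A is `[S-:5][N+:8]#[C:7]c1ccccc1`, which bears S5, C7 and N8, and partner B is `[CH2:1]=[C:4](C)CC#N`, which bears C1 and C4.

Let us read the drawing slowly. N8 stands between S5 and C7, and the phenyl ring hangs on C7. C4 carries a methyl group and a cyanomethyl group, while C1 is the bare methylene end. Two bonds form, C7-C4 and S5-C1, and the C4-C1 double bond drops to a single bond. The product is a five-membered ring that holds a carbon-nitrogen double bond.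

Now we follow the forecaster along this drawing. It reasoned that trading a carbon-carbon pi bond and the pi system of the dipole for two sigma bonds should release a great deal of energy. It concluded that this release should push the transition state toward the reactant side, and that the saddle point should be early.

Next come the lengths. The forecaster argued that C4 would become a quaternary centre and would resist C7 through both substituents. It expected S5 to reach the bare C1 freely. The forecaster reasoned that a sulfur this large would hold a partial S5-C1 bond at a long distance. It expected the C7-C4 distance to stand beyond that one.

Then comes the height of the barrier. The forecaster judged the nitrile sulfide a high-energy dipole and expected that to ease the electronic climb. It assumed a free-energy cost for bringing two molecules together on top of that. From these two parts the forecaster inferred its barrier.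

Now we turn to the calculation. The level is ωB97M-V/def2-TZVP//B3LYP-D3(BJ)/def2-SVP in the gas phase, the energies are given in free energy (low modes after Grimme, 1 atm) and a barrier is counted from the separated molecules, unless something else is named. How high is the climb? The calculation gives a barrier of 26.0 kcal/mol in free energy (low modes after Grimme, 1 atm) above the separated molecules at ωB97M-V/def2-TZVP//B3LYP-D3(BJ)/def2-SVP in the gas phase. The blind forecast of 18.0 kcal/mol for the barrier in free energy (low modes after Grimme, 1 atm) above the separated molecules at ωB97M-V/def2-TZVP//B3LYP-D3(BJ)/def2-SVP in the gas phase proved 8.0 kcal/mol too low. At the other end of the step we meet a reaction energy that comes to -30.1 kcal/mol in free energy (low modes after Grimme, 1 atm) between the separate, relaxed molecules of the two sides at ωB97M-V/def2-TZVP//B3LYP-D3(BJ)/def2-SVP in the gas phase.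

What of the frontier orbitals? Partner A has the HOMO of partner A at -5.7 eV at B3LYP-D3(BJ)/def2-SVP and the LUMO of partner A at -1.9 eV at B3LYP-D3(BJ)/def2-SVP. Partner B has the HOMO of partner B at -7.4 eV at B3LYP-D3(BJ)/def2-SVP and the LUMO of partner B at -0.1 eV at B3LYP-D3(BJ)/def2-SVP. Across the two molecules we then write a gap of 5.4 eV from the HOMO of partner B to the LUMO of partner A at B3LYP-D3(BJ)/def2-SVP and a gap of 5.6 eV from the HOMO of partner A to the LUMO of partner B at B3LYP-D3(BJ)/def2-SVP.

Let us move to the geometry of the saddle point. The optimised structure has a C7-C4 distance of 2.29 Å at the transition state. The forecast of 2.45 Å for C7-C4 proved 0.16 Å too long. On the sulfur side we find an S5-C1 distance of 2.57 Å. The forecast of 2.38 Å for S5-C1 proved 0.19 Å too short. For scale the board also gets a C7-C4 distance of 1.55 Å at the product end of the path and an S5-C1 distance of 1.84 Å.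

Lengths are one ruler, and electrons are another. The charges are IAO charges and the bond orders are of Wiberg's kind, in the IAO basis, at B3LYP-D3(BJ)/def2-SVP. We look at sulfur, where the charge reads -0.08 e on S5 at the reactant end of the path and then 0.08 e on S5 at the transition state. The carbon C7 has 0.11 e on C7 at the reactant end of the path and then 0.09 e on C7 at the transition state. Between the two molecules, partner A has given up 0.05 e of charge at the transition state, and partner B has taken up 0.05 e of charge at the transition state.

How far have the bonds come? The bond order of C7-C4 at the transition state, 0.28, is smaller than that of S5-C1, 0.34. C7-C4 has covered 30% of the way to its product bond order at the transition state, and S5-C1 has covered 35% of the way to its product bond order. The two forming bonds have made 32% of their change in bond order on average. The drawn multiple bonds of the two partners carry a bond order of 2.14 for C7-N8 and a bond order of 1.56 for C4-C1. Along the path the bonds change in one stage. The blind forecast that the transition state would be early holds: the saddle point is early.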